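Two molecules start here, `C[N-:4][N+:8]#[C:3]C(F)(F)F` and `CC(=O)N(C)C[C:6]#[CH:2]`, and they can meet in two ways. The fork lies in which end of one molecule goes to which end of the other. In the molecule with the trifluoromethyl group, C3 carries that group and N4 carries a methyl group, with N8 between them and joined to C3 by a triple bond. In the other molecule, a triple bond joins C2, which carries a hydrogen, to C6, which carries the methylene group leading to the amide nitrogen.

Each path makes two new bonds and closes a ring of five atoms: C3, N8, N4, C2 and C6. On the substituted carbon at nitrogen path, drawn as `C[N-:4][N+:8]#[C:3]C(F)(F)F.CC(=O)N(C)C[C:6]#[CH:2]>>CC(=O)N(C)C[c:6]1[n:4](C)[n:8][c:3](C(F)(F)F)[cH:2]1`, C3-C2 forms and N4-C6 forms, and the product is `CC(=O)N(C)Cc1cc(C(F)(F)F)nn1C`. On the substituted carbon at carbon path, drawn as `C[N-:4][N+:8]#[C:3]C(F)(F)F.CC(=O)N(C)C[C:6]#[CH:2]>>CC(=O)N(C)C[c:6]1[c:3](C(F)(F)F)[n:8][n:4](C)[cH:2]1`, C3-C6 forms and N4-C2 forms, and the product is `CC(=O)N(C)C[c:6]1[cH:2][n:4](C)[n:8][c:3]1C(F)(F)F`. Walking round the ring of the one product, a reader passes C6, N4, N8, C3 and C2; round the other, C6, C3, N8, N4 and C2. In both products the methyl group stays on N4, the trifluoromethyl group stays on C3, and C2 keeps its hydrogen. N8 takes no new bond on either path. The difference lies in the neighbours of C6: the methyl-bearing nitrogen in one product, the carbon with the trifluoromethyl group in the other.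

The drawings settle which bonds are at stake, and that is all they settle. How far apart do the reacting atoms stand at each transition state? How high is each barrier? Can the two barriers be told apart at all? And if the energies leave the fork open, what still differs between the two structures?

Begin with the distances, keeping the pairs straight. The two pairings match the same atoms differently, so the four distances belong to four different bonds. For the pairing of C3 with C2 and of N4 with C6, the optimised structure has C3-C2 at 2.29 Å and N4-C6 at 2.56 Å at the transition state of the substituted carbon at nitrogen path. For the other pairing, the optimised structure has C3-C6 at 2.35 Å and N4-C2 at 2.45 Å at the transition state of the substituted carbon at carbon path.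

Next comes the energy, and its terms need fixing at the outset: unless the sentence names something else, read every energy as electronic energy at ωB97M-V/def2-TZVP on geometries from B3LYP-D3(BJ)/def2-SVP in the gas phase and every barrier as measured from the separated molecules. How high does each path reach? In the calculation, the barrier in electronic energy above the separated molecules at ωB97M-V/def2-TZVP//B3LYP-D3(BJ)/def2-SVP in the gas phase on the substituted carbon at nitrogen path, 6.6 kcal/mol, and that on the substituted carbon at carbon path, 6.8 kcal/mol, are about the same. How large is the gap between them, and can it be read? Here, the barrier in electronic energy above the separated molecules at ωB97M-V/def2-TZVP//B3LYP-D3(BJ)/def2-SVP in the gas phase of the substituted carbon at carbon path and that of the substituted carbon at nitrogen path lie 0.2 kcal/mol apart, which counts as about the same. Is there a verdict to give on the fork? The substituted carbon at nitrogen path and the substituted carbon at carbon path lie too close to name a winner.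

That leaves the structures themselves, and the terms for them need fixing as well: by bond order is meant the Wiberg bond order in the IAO basis, by charge the IAO charge, at B3LYP-D3(BJ)/def2-SVP. Does C3 carry the same charge in both? The charge on C3 at the transition state of the substituted carbon at nitrogen path, -0.06 e, is more positive than that at the transition state of the substituted carbon at carbon path, -0.09 e. And N4? The charge on N4 at the transition state of the substituted carbon at nitrogen path, -0.19 e, is more negative than that at the transition state of the substituted carbon at carbon path, -0.16 e. The two carbons of the triple bond remain to be checked. For C2 and C6 the calculation has a charge of -0.23 e on C2 at the transition state of the substituted carbon at nitrogen path and a charge of -0.03 e on C6. On the other path the same two carbons have a charge of -0.22 e on C2 at the transition state of the substituted carbon at carbon path and a charge of -0.06 e on C6.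

How far along the way are these saddle points? The transition state is early in both paths. Does one of the two new bonds stand out on the substituted carbon at carbon path? C3-C6 and N4-C2 are about equally far along at the transition state of the substituted carbon at carbon path.

What of the products? The reaction energy in electronic energy between the separate, relaxed molecules of the two sides at ωB97M-V/def2-TZVP//B3LYP-D3(BJ)/def2-SVP in the gas phase on the substituted carbon at nitrogen path, -121.9 kcal/mol, and that on the substituted carbon at carbon path, -121.3 kcal/mol, are about the same. And what do the barriers look like with the method that supplied the geometries? The barrier in electronic energy above the separated molecules at B3LYP-D3(BJ)/def2-SVP in the gas phase on the substituted carbon at nitrogen path, 1.8 kcal/mol, and that on the substituted carbon at carbon path, 2.0 kcal/mol, are about the same.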